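`c1ccc([C:5]2=[C:6](C3CC3)[C:7](=[O:1])[C:4](=[O:2])[O:8]2)cc1`

Let us begin with what stands on the board. The ring has five atoms. C5 carries a phenyl group and C6 carries a cyclopropyl group. C7 bears the ketone oxygen O1, and C4 bears O2 and is joined to the ring oxygen O8. Here is the reaction as drawn: `c1ccc([C:5]2=[C:6](C3CC3)[C:7](=[O:1])[C:4](=[O:2])[O:8]2)cc1>>[O+:2]#[C-:4].c1ccc([C:5](=[O:8])[C:6](C2CC2)=[C:7]=[O:1])cc1`.

As drawn, from left to right, this step is a loss of carbon monoxide from a furan-2,3-dione to an alpha-oxoketene.

Reading the two sides, we see that O8-C4 breaks and C4-C7 breaks. C4 leaves with O2 as carbon monoxide, and O2-C4 rises to a triple bond. In the open chain, O8-C5 rises to a double bond, C6-C5 drops to a single bond, and C7-C6 rises to a double bond.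

What would someone expect with only these drawings to hand? The forecaster reasoned that the phenyl group should help by conjugating with the new carbonyl on C5. The forecaster thought that the cyclopropyl group should help as well. The forecaster argued that the very stable leaving fragment would favour the step. It judged that breaking two sigma bonds in one motion would still demand thermal activation. It expected the products to lie above the reactant in electronic energy, with two strong sigma bonds traded for a ketene and a carbonyl.

Now we need numbers, and first a convention: the level is ωB97M-V/def2-TZVP//B3LYP-D3(BJ)/def2-SVP in the gas phase and the energies are given in electronic energy, unless something else is named; a barrier is counted from the reactant at its lowest located minimum. The calculation arrives at a barrier in electronic energy above the reactant at its lowest located minimum at ωB97M-V/def2-TZVP//B3LYP-D3(BJ)/def2-SVP in the gas phase that comes to 33.1 kcal/mol. On the height of this climb, the blind forecast of 31.0 kcal/mol for the barrier in electronic energy above the reactant at its lowest located minimum at ωB97M-V/def2-TZVP//B3LYP-D3(BJ)/def2-SVP in the gas phase lies 2.1 kcal/mol under the calculated value.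

We stay at the same saddle point and go through the kinds of energy. First on the board goes a barrier in electronic energy with zero-point energy above the reactant at its lowest located minimum at ωB97M-V/def2-TZVP//B3LYP-D3(BJ)/def2-SVP in the gas phase that comes to 30.0 kcal/mol.

The enthalpy of activation is the heat content of the saddle point minus that of the reactant, with zero-point and thermal motion counted in.

For this kind of energy we write a barrier in enthalpy above the reactant at its lowest located minimum at ωB97M-V/def2-TZVP//B3LYP-D3(BJ)/def2-SVP in the gas phase that comes to 30.7 kcal/mol. Next comes a barrier in free energy (harmonic, 1 atm) above the reactant at its lowest located minimum at ωB97M-V/def2-TZVP//B3LYP-D3(BJ)/def2-SVP in the gas phase that comes to 29.2 kcal/mol. The standard state alone brings a barrier in free energy (harmonic, 1 M) above the reactant at its lowest located minimum at ωB97M-V/def2-TZVP//B3LYP-D3(BJ)/def2-SVP in the gas phase that comes to 29.2 kcal/mol. The low modes bring a barrier in free energy (low modes after Grimme, 1 atm) above the reactant at its lowest located minimum at ωB97M-V/def2-TZVP//B3LYP-D3(BJ)/def2-SVP in the gas phase that comes to 29.3 kcal/mol. With both treatments in place, we have a barrier in free energy (low modes after Grimme, 1 M) above the reactant at its lowest located minimum at ωB97M-V/def2-TZVP//B3LYP-D3(BJ)/def2-SVP in the gas phase that comes to 29.3 kcal/mol.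

Now we turn to the level of theory: with the saddle point and the minima on both sides kept as optimised at B3LYP-D3(BJ)/def2-SVP, the barrier in electronic energy above the reactant at its lowest located minimum in the gas phase comes to 35.3 kcal/mol at B3LYP-D3(BJ)/def2-SVP, 34.5 kcal/mol at M06-2X/def2-TZVP, 38.8 kcal/mol at PBE0-D3(BJ)/def2-TZVP, 39.5 kcal/mol at ωB97X-D/def2-SVP and 33.1 kcal/mol at ωB97M-V/def2-TZVP. Taking the shifts one at a time, in electronic energy in the gas phase, the change from B3LYP-D3(BJ)/def2-SVP to M06-2X/def2-TZVP//B3LYP-D3(BJ)/def2-SVP moves the barrier, counted from the reactant at its lowest located minimum, by 0.7 kcal/mol, which counts as about the same. Next, in electronic energy in the gas phase, the change from B3LYP-D3(BJ)/def2-SVP to PBE0-D3(BJ)/def2-TZVP//B3LYP-D3(BJ)/def2-SVP raises the barrier, counted from the reactant at its lowest located minimum, by 3.6 kcal/mol. And in electronic energy in the gas phase, the change from B3LYP-D3(BJ)/def2-SVP to ωB97X-D/def2-SVP//B3LYP-D3(BJ)/def2-SVP raises the barrier, counted from the reactant at its lowest located minimum, by 4.2 kcal/mol.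

The continuum solvents come last. Going from the gas phase to a conductor-like polarizable continuum model of toluene at B3LYP-D3(BJ)/def2-SVP, in electronic energy, raises the barrier, counted from the reactant at its lowest located minimum, by 1.5 kcal/mol, and going from the gas phase to the SMD (solvation model based on density) continuum model of toluene at B3LYP-D3(BJ)/def2-SVP, in electronic energy, raises the barrier, counted from the reactant at its lowest located minimum, by 2.7 kcal/mol. Going from the gas phase to a conductor-like polarizable continuum model of acetonitrile at B3LYP-D3(BJ)/def2-SVP, in electronic energy, raises the barrier, counted from the reactant at its lowest located minimum, by 2.8 kcal/mol, and going from the gas phase to the SMD (solvation model based on density) continuum model of acetonitrile at B3LYP-D3(BJ)/def2-SVP, in electronic energy, raises the barrier, counted from the reactant at its lowest located minimum, by 4.1 kcal/mol.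

That leaves the place where the step leads. The path closes with a 15.9 kcal/mol reaction energy in electronic energy between the minima at the two ends of the path at ωB97M-V/def2-TZVP//B3LYP-D3(BJ)/def2-SVP in the gas phase. We also note a 24.4 kcal/mol reaction energy in electronic energy between the minima at the two ends of the path at B3LYP-D3(BJ)/def2-SVP in the gas phase. The step ends on a 16.4 kcal/mol reaction energy in electronic energy between the separate, relaxed molecules of the two sides at ωB97M-V/def2-TZVP//B3LYP-D3(BJ)/def2-SVP in the gas phase. The blind forecast of 6.0 kcal/mol for the reaction energy in electronic energy between the separate, relaxed molecules of the two sides at ωB97M-V/def2-TZVP//B3LYP-D3(BJ)/def2-SVP in the gas phase lies 10.4 kcal/mol under the calculated value.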